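In `CC(C)O[C@H:2]1[CH:1]=[CH:9][CH2:7][S:3]1(=O)=O>>CC(C)O/[CH:2]=[CH:1]\[CH:9]=[CH2:7].O=[S:3]=O`, the ring carbon C2 carries an isopropoxy group and one hydrogen and is bonded directly to the sulfur atom S3, which bears two oxygens as a sulfone group. C2 is also bonded to C1, one end of the only ring double bond, which joins C1 to C9. C9 is joined to the methylene carbon C7, and C7 closes the five-membered ring back to S3, so the ring holds four carbons and one sulfur. The four substituents on C2 are all different: oxygen, hydrogen, sulfur and C1. C2 is therefore the one stereocentre of the reactant. Both carbons on sulfur are ring carbons, but C2 carries oxygen and C7 does not.

What does the right-hand side demand? Sulfur appears there in a separate molecule, sulfur dioxide, with both of its oxygens. So C2-S3 breaks and C7-S3 breaks, and one molecule gives two. The four carbons remain linked in the same sequence, now as an open chain, and no hydrogen moves. In that chain, C2-C1 rises to a double bond, C9-C7 rises to a double bond, and C1-C9 drops to a single bond. Three electron pairs are redistributed in the step: the pairs of the two carbon-sulfur bonds and the pi pair of the ring double bond. Two of them end up in the double bonds of the diene, and the third remains on sulfur as a lone pair. The isopropoxy group remains on C2, a terminal carbon of the diene, and C7 is the methylene end. As drawn, the oxygen on C2 stands cis to C9 across C2-C1, and C2 is no stereocentre in the product.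

No structure was relaxed in a solvent: each number there rests on single points at the gas-phase geometries and is set against the gas phase; energies are electronic, at B3LYP-D3(BJ)/def2-SVP, the barrier counted from the minimum at the reactant end of the path; 0.5 kcal/mol or less counts as about the same. In the calculation, this loss of sulfur dioxide has a barrier of 13.7 kcal/mol in the gas phase. The conductor-like model lowers the barrier by 0.1 kcal/mol in acetonitrile and raises it by 0.1 kcal/mol in toluene: both count as about the same as in the gas phase. SMD lowers the barrier by 0.1 kcal/mol in acetonitrile and leaves it unchanged to the tenth of a kcal/mol in toluene: both count as about the same as in the gas phase. The conductor-like model and SMD lie within 0.5 kcal/mol of each other in the barrier, for each solvent. Charges are IAO charges. The labelled atoms are the ring atoms of the reactant as drawn, C2, C1, C9, C7 and S3: at them C2-S3 and C7-S3 break, C2-C1 and C9-C7 rise to double bonds, and C1-C9 drops to a single bond. The labelled atoms bear 0.38 e less charge, whatever its sign, at the transition state than at the reactant end of the path. In every 100 steps computed alike whose labelled atoms bear over 0.10 e less charge, signs aside, at the transition state, acetonitrile in the conductor-like model lowers the barrier in 31, raises it in 33 and leaves it about the same in 36: this step belongs to the 36 with about the same barrier; in SMD acetonitrile leaves this step's barrier about the same. This step's gas-phase barrier is better taken from ωB97M-V/def2-TZVP, which on the same geometries gives 27.6 kcal/mol.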